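How does the step `C[Si](C)(C)O[C@H]1C[C@:1]2(C)[N:3]=[N:9][C@H:2]1[N:6]=[N:8]2>>C[Si](C)(C)O[C@H]1C[C:1](C)=[N:3][N:9]=[CH:2]1.[N:6]#[N:8]` run along its path, and how high is its barrier?

C1 carries a methyl group and C2 carries a hydrogen. C1 is also bonded to a methylene carbon, and C2 is bonded to the carbon that bears the silyl ether oxygen; those two carbons are bonded to each other. Two azo bridges span C1 and C2: N9-N3 and N8-N6. As drawn, C1-N8 and N6-C2 break, so N8 and N6 leave as dinitrogen. C1-N3 rises to a double bond, C2-N9 rises to a double bond and N8-N6 rises to a triple bond, while N9-N3 drops to a single bond. The ring of the organic product has six atoms. As drawn, from left to right, this step is a retro-Diels-Alder loss of dinitrogen from the bicyclic adduct of an azine and an alkene.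

From the structures one would expect a very large driving force, since dinitrogen would leave and two conjugated carbon-nitrogen double bonds would form. The forecaster reasoned that the transition state should therefore come early. The forecaster reasoned that the N8-N6 bridge should leave easily, so it judged the barrier to be easily passed. The forecaster pictured a single concerted motion through one transition state with no intermediate. The forecaster reasoned that the methyl group on C1 would better stabilise the departure of N8, so C1-N8 should lengthen ahead of N6-C2.

The path can now be walked from the reactant end. What follows is electronic energy at B3LYP-D3(BJ)/def2-SVP in the gas phase wherever nothing else is named, with each barrier counted from the minimum at the reactant end of the path. The charges are IAO charges and the bond orders are of Wiberg's kind, in the IAO basis.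

The two bonds to watch are C1-N8 and N6-C2. 4% into the stretch of the path in which the bonds change, the electronic energy at B3LYP-D3(BJ)/def2-SVP in the gas phase stands at 2.3 kcal/mol above the minimum at the reactant end of the path; C1-N8 is 1.58 Å long (bond order 0.86), N6-C2 is 1.54 Å long (0.90).

Where does the transition state lie? The transition state comes at 30% of the stretch of the path in which the bonds change. The blind forecast that the transition state would be early does not hold: the two breaking bonds have made 42% of their change in bond order at the transition state, on average: by that measure (under 40% early, over 60% late) it is central; where it lies on the way, in per cent of the stretch, is another measure.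

How do C1-N8 and N6-C2 stand at that saddle point? C1-N8 and N6-C2 are about equally far along at the transition state.

In what sequence do these two bonds change? The blind forecast that C1-N8 would change before N6-C2 along the path stays open: the calculation does not settle it. C1-N8 is half changed at 34% of the stretch of the path in which the bonds change, and N6-C2 is half changed at 36% of that stretch. The blind forecast that the path would run in one stage holds: along the path the bonds change in one stage.

How high is the barrier? The calculation gives an 11.9 kcal/mol barrier in electronic energy above the minimum at the reactant end of the path at ωB97M-V/def2-TZVP//B3LYP-D3(BJ)/def2-SVP in the gas phase. Beside it stands a 9.2 kcal/mol barrier in electronic energy above the minimum at the reactant end of the path at B3LYP-D3(BJ)/def2-SVP in the gas phase. The blind forecast of 12.0 kcal/mol for the barrier in electronic energy above the minimum at the reactant end of the path at B3LYP-D3(BJ)/def2-SVP in the gas phase came out 2.8 kcal/mol too high.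

Now C1-N8 and N6-C2 once more, near the close of the stretch. 99% into the stretch of the path in which the bonds change, the electronic energy at B3LYP-D3(BJ)/def2-SVP in the gas phase stands at 20.1 kcal/mol below the minimum at the reactant end of the path; C1-N8 is 2.47 Å long (bond order 0.05), N6-C2 is 2.47 Å long (0.05).

At 99% of that stretch the path is not yet at its end: the energy there lies 15.5 kcal/mol above the minimum at the product end of the path. The step has a reaction energy of -35.6 kcal/mol in electronic energy between the minima at the two ends of the path at B3LYP-D3(BJ)/def2-SVP in the gas phase.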